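What exactly changes here? The step as drawn is `[CH2:9]=[N+:1]=[N-:7].c1ccc([N:3]=[C:5]=[S:8])cc1>>c1ccc(/[N:3]=[C:5]2/[N:7]=[N:1][CH2:9][S:8]2)cc1`. C9 is a methylene end, bonded to N1, which carries the positive formal charge; N7, at the other end of that chain, carries the negative one. In the second partner C5 stands between N3 and S8, and N3 bears a phenyl ring. The product holds a five-membered ring, with the phenyl-bearing nitrogen outside it. Two new bonds form, C9-S8 and N7-C5. C9-N1 drops to a single bond, and S8-C5 drops to a single bond.

The step drawn here, read from left to right, is a 1,3-dipolar cycloaddition of a diazo compound to an isothiocyanate. This way round at the carbon-sulfur double bond is one of several ways in which these two partners could add: at either double bond of the isothiocyanate group, and either way round at each; calculation alone does not settle which way such partners take in an experiment.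

The drawing leaves several questions open. How high is the barrier, and counted from where? Does the figure move when the energies come from another level, or when a solvent model surrounds the molecules? Where does the step end in energy?

A barrier means nothing until its terms are named. Throughout, energies are given in electronic energy at ωB97M-V/def2-TZVP//B3LYP-D3(BJ)/def2-SVP in the gas phase and a barrier is counted from the separated molecules, unless something else is named. On those terms the saddle point of this step carries a 23.8 kcal/mol barrier at ωB97M-V/def2-TZVP//B3LYP-D3(BJ)/def2-SVP in the gas phase, in electronic energy, above the separated molecules.

Is that the only honest starting point? The two partners also form a complex, a minimum at the reactant end of the path. The same saddle point also carries a 27.0 kcal/mol barrier at ωB97M-V/def2-TZVP//B3LYP-D3(BJ)/def2-SVP in the gas phase, in electronic energy, above the complex of the two partners.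

How far apart do the two zeros lie at the level of the geometries? In the calculation, counted from the complex of the two partners the barrier in electronic energy at B3LYP-D3(BJ)/def2-SVP in the gas phase is 5.5 kcal/mol higher than counted from the separated molecules. Keep basis-set superposition in mind: with a double-zeta basis, partners that sit close use each other's basis functions, so the complex and the saddle point both come out a few kcal/mol too low relative to the separated molecules.

The next thing to test is the method behind the energies. Keep the structures and change the level: the barrier in electronic energy above the separated molecules in the gas phase, always with the saddle point and the minima on both sides as optimised at B3LYP-D3(BJ)/def2-SVP, comes to 21.9 kcal/mol at B3LYP-D3(BJ)/def2-SVP, 25.7 kcal/mol at B3LYP/6-31G(d), 27.3 kcal/mol at ωB97X-D/def2-TZVP and 23.8 kcal/mol at ωB97M-V/def2-TZVP. Taking the shifts one at a time, set against B3LYP-D3(BJ)/def2-SVP, B3LYP/6-31G(d)//B3LYP-D3(BJ)/def2-SVP raises the barrier, counted from the separated molecules, by 3.8 kcal/mol; both barriers are in electronic energy in the gas phase. Likewise, set against B3LYP-D3(BJ)/def2-SVP, ωB97X-D/def2-TZVP//B3LYP-D3(BJ)/def2-SVP raises the barrier, counted from the separated molecules, by 5.4 kcal/mol; both barriers are in electronic energy in the gas phase.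

What remains is the surrounding medium, tried with two continuum models for each of two solvents. Going from the gas phase to a conductor-like polarizable continuum model of toluene at B3LYP-D3(BJ)/def2-SVP, in electronic energy, lowers the barrier, counted from the separated molecules, by 1.1 kcal/mol. With the second model of that solvent, going from the gas phase to the SMD (solvation model based on density) continuum model of toluene at B3LYP-D3(BJ)/def2-SVP, in electronic energy, lowers the barrier, counted from the separated molecules, by 1.3 kcal/mol. For the other solvent, going from the gas phase to a conductor-like polarizable continuum model of acetonitrile at B3LYP-D3(BJ)/def2-SVP, in electronic energy, lowers the barrier, counted from the separated molecules, by 2.2 kcal/mol. Its second model completes the check: going from the gas phase to the SMD (solvation model based on density) continuum model of acetonitrile at B3LYP-D3(BJ)/def2-SVP, in electronic energy, lowers the barrier, counted from the separated molecules, by 3.2 kcal/mol.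

And where does the step lead? The step shows a -7.6 kcal/mol reaction energy at B3LYP-D3(BJ)/def2-SVP in the gas phase, in electronic energy, between the minima at the two ends of the path. It also has a -16.1 kcal/mol reaction energy at ωB97M-V/def2-TZVP//B3LYP-D3(BJ)/def2-SVP in the gas phase, in electronic energy, between the minima at the two ends of the path.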